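`COC(=O)C[N:2]=[N+:3]=[N-:4].C[C:6](C)=[CH2:8]`

What does exchanging one methyl group on C6 for a formyl group do to the barrier and the transition state of this azide cycloaddition?

The azide `COC(=O)C[N:2]=[N+:3]=[N-:4]` stays the same: its N2 bears a methylene group linked to the ester group, and N4 is the terminal nitrogen. Its partner is `C[C:6](C)=[CH2:8]` in the methyl member and `C[C:6](C=O)=[CH2:8]` in the formyl member. C6 carries two methyl groups in the methyl member, a methyl and a formyl group in the formyl member, and C8 is a bare methylene end in both. The reaction as drawn is `COC(=O)C[N:2]=[N+:3]=[N-:4].C[C:6](C)=[CH2:8]>>COC(=O)C[N:2]1[N:3]=[N:4][CH2:8][C:6]1(C)C`. N2-C6 and N4-C8 form, and a ring of five atoms closes. The group that varies sits on C6, a reacting atom, which carries the new bond to N2.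

The forecaster reasoned that the conjugated formyl group should make C8 electrophilic toward N4, and that it should stabilize the transition state. The forecaster thought that the methyl member would have a worse orbital match for want of any acceptor. The forecaster expected the formyl member to have the lower barrier, with a gap that should reflect a moderate effect of one activating group.

For the energies, the level is ωB97M-V/def2-TZVP//B3LYP-D3(BJ)/def2-SVP in the gas phase, the energies are given in electronic energy and a barrier is counted from the separated molecules, unless something else is named. The blind forecast that the formyl member would have the lower barrier holds: the barrier in electronic energy above the separated molecules at ωB97M-V/def2-TZVP//B3LYP-D3(BJ)/def2-SVP in the gas phase for the methyl member, 20.2 kcal/mol, is higher than that for the formyl member, 16.0 kcal/mol. On the size of the gap, the blind forecast of 4.0 kcal/mol for the gap by which the formyl member would lie below the other, both barriers taken in electronic energy above the separated molecules at ωB97M-V/def2-TZVP//B3LYP-D3(BJ)/def2-SVP in the gas phase, came out 0.2 kcal/mol too small, which counts as a hit. From one member to the other, the barrier in electronic energy above the separated molecules at ωB97M-V/def2-TZVP//B3LYP-D3(BJ)/def2-SVP in the gas phase of the formyl member lies 4.2 kcal/mol below that of the methyl member.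

The transition states come next, and in both members the reacting atoms form a ring of five atoms. The formyl member's transition state is s-trans. Bond orders are Wiberg bond orders in the IAO basis, at B3LYP-D3(BJ)/def2-SVP. The varied group stands on C6. The bond to ask about next is N2-C6. The calculation has N2-C6 measuring 2.21 Å at the transition state of the methyl member, beside N2-C6 measuring 2.18 Å at the transition state of the formyl member. Then comes the bond at the methylene end: N4-C8 at the transition state of the formyl member, 2.03 Å, is shorter than that bond at the transition state of the methyl member, 2.12 Å.

How evenly do the two bonds form? The synchronicity at the transition state of the methyl member, 0.88, is larger than that at the transition state of the formyl member, 0.81. How far have they come? The mean share of their change in bond order that the two forming bonds have made at the transition state of the methyl member, 34%, and that at the transition state of the formyl member, 37%, are about the same, and the transition state is early in both members. Where does the step end? The reaction energy in electronic energy between the separate, relaxed molecules of the two sides at ωB97M-V/def2-TZVP//B3LYP-D3(BJ)/def2-SVP in the gas phase for the formyl member, -29.0 kcal/mol, is higher than that for the methyl member, -30.7 kcal/mol. Back to the barriers: the barrier in electronic energy above the separated molecules at B3LYP-D3(BJ)/def2-SVP in the gas phase for the formyl member, 9.3 kcal/mol, is lower than that for the methyl member, 13.4 kcal/mol.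

Does the barrier go along with the N4-C8 distance at the transition state? In this pair the lower barrier in electronic energy above the separated molecules at ωB97M-V/def2-TZVP//B3LYP-D3(BJ)/def2-SVP in the gas phase goes with the shorter N4-C8 distance at the transition state.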